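I look at the groups on the reacting atoms in `CC(=O)[CH2:4][C@H:3](C(F)(F)F)[O:7][C:9](C)=[O:2]>>CC(=O)/[CH:4]=[CH:3]/C(F)(F)F.C[C:9](=[O:7])[OH:2]`. C3 carries the trifluoromethyl group and the ester oxygen O7. C4 carries H4 and sits next to the ketone carbonyl. O2 is the carbonyl oxygen of the ester.

The step drawn here, read from left to right, is an ester pyrolysis (syn elimination of an acid from a carboxylic or carbonic ester).

I write down the changes. H4-O2 forms. H4-C4 breaks. C3-O7 breaks. C4-C3 rises to a double bond. O7-C9 gains double-bond character. C9-O2 drops to a single bond. The reacting atoms form a ring of six atoms at the transition state.

How high should the barrier be? The forecaster reasoned that the ketone next to C4 would help H4 leave. It reasoned that negative character on C4 would spread onto the ketone oxygen. The forecaster expected the trifluoromethyl group on C3 to work against this. It argued that C3 would tolerate partial positive character poorly as C3-O7 stretches. The forecaster concluded that the two effects would partly cancel.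

And the energy of the whole step? The forecaster reasoned that swapping a carbon-oxygen and a carbon-hydrogen bond for a carbon-carbon pi bond and an oxygen-hydrogen bond would cost energy. It thought that conjugation of the new alkene with the ketone would recover part of that. The forecaster judged that the trifluoromethyl group on the alkene carbon would add little. It concluded that the step would be uphill.

Now I need a scale: energies are given in electronic energy at ωB97M-V/def2-TZVP//B3LYP-D3(BJ)/def2-SVP in the gas phase and a barrier is counted from the reactant at its lowest located minimum, unless something else is named. The saddle point gives a barrier that comes to 43.2 kcal/mol above the reactant at its lowest located minimum, in electronic energy at ωB97M-V/def2-TZVP//B3LYP-D3(BJ)/def2-SVP in the gas phase. The blind forecast of 40.0 kcal/mol for the barrier in electronic energy above the reactant at its lowest located minimum at ωB97M-V/def2-TZVP//B3LYP-D3(BJ)/def2-SVP in the gas phase came out 3.2 kcal/mol too low.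

I keep the geometries and change the method. With the saddle point and the minima on both sides kept as optimised at B3LYP-D3(BJ)/def2-SVP, the barrier in electronic energy above the reactant at its lowest located minimum in the gas phase comes to 39.7 kcal/mol at B3LYP-D3(BJ)/def2-SVP, 42.9 kcal/mol at B3LYP/6-31G(d), 44.3 kcal/mol at M06-2X/def2-TZVP, 43.0 kcal/mol at ωB97X-D/6-311+G(d,p) and 43.2 kcal/mol at ωB97M-V/def2-TZVP. I take the shifts one at a time. The first: set against B3LYP-D3(BJ)/def2-SVP, B3LYP/6-31G(d)//B3LYP-D3(BJ)/def2-SVP raises the barrier, counted from the reactant at its lowest located minimum, by 3.2 kcal/mol; both barriers are in electronic energy in the gas phase. Next, set against B3LYP-D3(BJ)/def2-SVP, M06-2X/def2-TZVP//B3LYP-D3(BJ)/def2-SVP raises the barrier, counted from the reactant at its lowest located minimum, by 4.6 kcal/mol; both barriers are in electronic energy in the gas phase. And the third: set against B3LYP-D3(BJ)/def2-SVP, ωB97X-D/6-311+G(d,p)//B3LYP-D3(BJ)/def2-SVP raises the barrier, counted from the reactant at its lowest located minimum, by 3.3 kcal/mol; both barriers are in electronic energy in the gas phase.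

I change the medium last. Going from the gas phase to a conductor-like polarizable continuum model of acetonitrile at B3LYP-D3(BJ)/def2-SVP, in electronic energy, moves the barrier, counted from the reactant at its lowest located minimum, by 0.8 kcal/mol: the two values count as about the same. The second model of that solvent comes next: going from the gas phase to the SMD (solvation model based on density) continuum model of acetonitrile at B3LYP-D3(BJ)/def2-SVP, in electronic energy, raises the barrier, counted from the reactant at its lowest located minimum, by 1.4 kcal/mol. Then I swap the solvent: going from the gas phase to a conductor-like polarizable continuum model of toluene at B3LYP-D3(BJ)/def2-SVP, in electronic energy, moves the barrier, counted from the reactant at its lowest located minimum, by 0.4 kcal/mol: the two values count as about the same. Its second model stays on the same footing: going from the gas phase to the SMD (solvation model based on density) continuum model of toluene at B3LYP-D3(BJ)/def2-SVP, in electronic energy, moves the barrier, counted from the reactant at its lowest located minimum, by 0.7 kcal/mol: the two values count as about the same.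

Where does the step lead? The path ends at a reaction energy that comes to 10.1 kcal/mol between the minima at the two ends of the path, in electronic energy at ωB97M-V/def2-TZVP//B3LYP-D3(BJ)/def2-SVP in the gas phase. The geometry method gives a reaction energy that comes to 8.8 kcal/mol between the minima at the two ends of the path, in electronic energy at B3LYP-D3(BJ)/def2-SVP in the gas phase. Separate molecules give a reaction energy that comes to 18.3 kcal/mol between the separate, relaxed molecules of the two sides, in electronic energy at ωB97M-V/def2-TZVP//B3LYP-D3(BJ)/def2-SVP in the gas phase. The blind forecast of 10.0 kcal/mol for the reaction energy in electronic energy between the separate, relaxed molecules of the two sides at ωB97M-V/def2-TZVP//B3LYP-D3(BJ)/def2-SVP in the gas phase came out 8.3 kcal/mol too low.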